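What do the structures of this step show at the reacting atoms, and which bonds are new and which are gone on the product side?

The reactant `C[C:5]1=[CH:1][CH:9]=[C:8]([N+](=O)[O-])[CH2:3][S:10](=O)(=O)[CH2:7]1` is a seven-membered ring in which S10 carries two oxygens and stands between the methylene carbons C3 and C7. C3 is bonded to C8, which bears the nitro group, and C7 is bonded to C5, which bears the methyl group. C8 and C5 are linked through C9 and C1, each with one hydrogen. The product side holds two molecules: the open chain `C[C:5](/[CH:1]=[CH:9]\[C:8]([N+](=O)[O-])=[CH2:3])=[CH2:7]` and `O=[S:10]=O`. As drawn, from left to right, this step is a cheletropic loss of sulfur dioxide from a 2,7-dihydrothiepine 1,1-dioxide to a hexa-1,3,5-triene whose middle double bond is cis along the chain.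

Two bonds break, C3-S10 and C7-S10, and S10 leaves with its two oxygens. No new bond joins two atoms that were apart in the reactant. C3-C8, C9-C1 and C5-C7 each rise to a double bond. C8-C9 and C1-C5 each drop to a single bond. C3 and C7, bonded to sulfur on the reactant side, are the two methylene ends of the six-carbon chain on the product side, each with its two hydrogens.

The energies are electronic, in the gas phase; reaction energies are differences between the separate, relaxed molecules of the two sides; both levels are run on one set of geometries, from B3LYP-D3(BJ)/def2-SVP. The reaction energy of this step is 10.7 kcal/mol at B3LYP/def2-SVP, 19.4 kcal/mol at B3LYP-D3(BJ)/def2-SVP; that is a shift of +8.7 kcal/mol. In this class, with 137 steps counted, the median shift is +8.9 kcal/mol and eight of ten fall between +8.4 kcal/mol and +9.9 kcal/mol; this step, one of those counted, lies inside that span. With a further step of this class in hand, the reaction energy at B3LYP-D3(BJ)/def2-SVP is estimated as the one at B3LYP/def2-SVP plus 8.9 kcal/mol, with a margin of 1.0 kcal/mol, as far as that span reaches from the median; that margin is on the change of level alone. Applied to this step, the rule turns 10.7 kcal/mol into 19.6 kcal/mol (plus 8.9 kcal/mol), where B3LYP-D3(BJ)/def2-SVP gives 19.4 kcal/mol, 0.2 kcal/mol away, inside the margin.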